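Here's the step: `[Pd:5](<-[C:6]1N(c2c(C)cc(cc2C)C)C=CN1c1c(C)cc(C)cc1C)([Br:2])[C@H:4]([CH2:3]c1c2c(c(cc1)C(c1c(C)c(sc1N)C)=O)cccc2)C(=O)OC>>[PdH:5]<-1(<-[C:6]2N(C=CN2c2c(C)cc(C)cc2C)c2c(C)cc(cc2C)C)([Br:2])<-[CH:3](=[CH:4]1C(OC)=O)c1ccc(C(=O)c2c(N)sc(c2C)C)c2c1cccc2`. Start at the thiophene end: a sulfur ring carrying an amino group and methyl groups, then a ketone carbonyl linking it to a naphthalene, and on the far side of that naphthalene sits C3, holding H3. C3 is bonded to C4, which bears a methyl ester, and C4 is bonded to Pd5. The ligands on Pd5 at the start include a dimesityl imidazolylidene carbene and bromide. The drawing leaves it out, but at the start H3 and C3 are already held by Pd5, an agostic contact. What happens here is the loss of a beta hydrogen from a palladium alkyl to the metal. As drawn, Pd5-H3 forms, and C3-H3 breaks; C3 joins Pd5 as part of the bound alkene. A neural network potential named OrbMol v2 supplied energies and structures.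

The forecast came in blind: it had the kind of step, the drawing and a short note on the start, and no number. The forecaster read the start as already primed, a low-coordinate alkyl with C3-H3 stretched before anything moved, with no ligand to lose and no rotation needed, and took the barrier to be small. C4 sat opposite the strongly donating carbene carbon C6, which the forecaster thought weakened Pd5-C4 and helped C4 slip toward a side-on hold, though the ester on C4 pulled the other way by strengthening that metal-carbon bond. The aryl group on C3 looked likely to ease the release of the benzylic hydrogen and to give an alkene conjugated with both the naphthyl ring and the ester. The mesityl groups seemed to promise little steric change across the step. Trading a carbon-hydrogen bond and a metal-alkyl bond for a metal-hydride bond and an alkene hold looked slightly uphill, with conjugation limiting the penalty. An uphill step suggested a late-leaning saddle, with Pd5-H3 almost formed and C3-H3 well stretched.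

On to the calculated path, geometries first. In the reactant form C3-H3 is 1.24 Å, at the transition state 1.65 Å. At the transition state Pd5-H3 is 1.55 Å, in the product form 1.53 Å. The guess of 1.60 Å for Pd5-H3 at the transition state lay 0.05 Å too long. The forecast of 1.45 Å for C3-H3 at the saddle point lay 0.20 Å too short. In the reactant form Pd5-C3 is 2.26 Å, at the saddle point 2.23 Å. Pd5-C4 measures 2.15 Å at the transition state, against 2.06 Å in the reactant form and 2.25 Å in the product form. C4-C3 runs from 1.48 Å in the reactant form to 1.41 Å in the transition state and to 1.37 Å in the product form. Pd5-C6 moves from 2.06 Å in the reactant form to 2.02 Å at the saddle point and to 1.99 Å in the product form. Pd5-Br2 is 2.44 Å in the reactant form, 2.50 Å at the saddle point and 2.54 Å in the product form. The bound alkene ends with its two groups on opposite sides of the double bond. At the start C4 stands across Pd5 from C6, at the end the former H3 from Br2, and no rearranged form was computed. OrbMol v2 imitates ωB97M-V/def2-TZVPD, and a small network taught at that level on similar steps corrected its electronic energies. Zero-point energy is not part of the electronic energies, while a hydrogen moves in this step. Barriers count from the starting minimum, in gas-phase electronic energy, unless said otherwise. The step climbs a 1.5 kcal/mol barrier in electronic energy. The path was traced from one initial conformer. The forecast of 6.0 kcal/mol for the barrier in electronic energy turned out 4.5 kcal/mol too high. Thermal terms come from the potential without the correction. Those terms leave an activation barrier of 1.2 kcal/mol in free energy (298 K, one atmosphere, Grimme's treatment of low modes). Counted from the start, the final form is 1.7 kcal/mol lower in electronic energy. In free energy at 298 K, the end minus the start is -1.1 kcal/mol. For the end minus the start in electronic energy the guess was 3.0 kcal/mol, 4.7 kcal/mol too high. One barrier of the step, forward or back, lies near the method's error.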